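In the reaction `CC(=O)O[c:13]1[cH:8][cH:3][c:10]([O:9][CH2:2][CH:4]=[CH2:12])[cH:1][cH:11]1>>CC(=O)O[C:13]1=[CH:8][C@H:3]([CH2:12][CH:4]=[CH2:2])[C:10](=[O:9])[CH:1]=[CH:11]1`, which bonds have to change, and how high is the barrier?

Start with the bonds that are made and broken: C3-C12 forms and O9-C2 breaks. Every other change in the step is a change of bond order around those two.

Look at the reactant as drawn. O9 stands on the ring carbon C10 and carries a chain of three carbons, C2, C4 and C12, with the double bond between C4 and C12. C3 is a ring neighbour of C10 and bears a hydrogen. Walk from C3 through C10, O9, C2 and C4 to C12, and you have a path whose two ends are the atoms of the new bond.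

Now go along that path. O9-C2 breaks, leaving C10 as the only partner of O9, and C10-O9 rises to a double bond. C2-C4 rises to a double bond and C4-C12 drops to a single bond. The allyl unit has turned round: it began attached through C2, it ends attached through C12, and C2 is now a terminal methylene.

The ring takes up the rest. C3 ends with four single bonds, to C8, C10, C12 and its hydrogen, so C3-C10 and C3-C8 each drop to a single bond. Around the ring, C8-C13 rises to a double bond, C13-C11 drops to a single bond, C11-C1 rises to a double bond and C10-C1 drops to a single bond. The ester group stays on C13 and the hydrogen stays on C3, so the product as drawn is a ring ketone with two carbon-carbon double bonds and a stereocentre at C3.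

Energies are electronic, at B3LYP-D3(BJ)/def2-SVP; the barrier is counted from the minimum at the reactant end of the path; each number in a solvent rests on single points at the gas-phase geometries and is set against the gas phase; 0.5 kcal/mol or less counts as about the same.

For this reorganisation the calculation finds a barrier of 33.1 kcal/mol in the gas phase.

The ring of reacting atoms C3, C10, O9, C2, C4 and C12 has the shape of a chair at the saddle point.

The conductor-like model lowers the barrier by 1.6 kcal/mol in acetonitrile and lowers it by 0.9 kcal/mol in toluene.

SMD lowers the barrier by 1.2 kcal/mol in acetonitrile and lowers it by 0.7 kcal/mol in toluene.

For each solvent the two continuum models, the conductor-like one and SMD, give barriers within 0.5 kcal/mol of each other.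

The charges are IAO charges.

The labelled atoms, as drawn, are the ring carbons C13, C8, C3, C10, C1 and C11, the ether oxygen O9 and the chain carbons C2, C4 and C12; at them C3-C12 forms, O9-C2 breaks, C10-O9, C2-C4, C8-C13 and C11-C1 rise to double bonds, and C3-C10, C4-C12, C3-C8, C10-C1 and C13-C11 drop to single bonds.

Signs aside, the labelled atoms bear 0.22 e more charge at the transition state than at the reactant end of the path.

Take 100 steps computed alike whose labelled atoms bear over 0.10 e more charge, signs aside, at the transition state: acetonitrile in the conductor-like model lowers the barrier in 64 of them, leaves it about the same in 20 and raises it in 16; this step is among the 64 with the lower barrier; in SMD acetonitrile lowers this step's barrier.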